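`C=C[N:3]=[N+:8]=[N-:7].CS(=O)(=O)/[CH:2]=[CH:9]/C>>C=C[N:3]1[N:8]=[N:7][C@@H:2](S(C)(=O)=O)[C@@H:9]1C`

`C[N:3]=[N+:8]=[N-:7].CS(=O)(=O)/[CH:2]=[CH:9]/C>>CS(=O)(=O)[C@@H:2]1[N:7]=[N:8][N:3](C)[C@H:9]1C`

As drawn, from left to right, either reaction is a 1,3-dipolar cycloaddition of an azide to an alkene.

The vinyl member and the methyl member share one alkene partner: a carbon-carbon double bond between C2 and C9, with a methylsulfonyl group on C2 and a methyl group on C9. They also share the azide chain of three nitrogens, N3, N8 and N7, in which N3 carries the substituent, N8 is the central atom with a formal positive charge, and N7 is the terminal atom with a formal negative charge. Two bonds form in each reaction, N3-C9 and N7-C2, joining the substituted end of the azide to the alkene carbon that bears the methyl group and the terminal nitrogen to the carbon that bears the sulfonyl group. No bond breaks as drawn; C9-C2 and N3-N8 each drop to a single bond. The one group that is changed stands on N3, an atom that gains a bond: a vinyl group in the vinyl member, a methyl group in the methyl member. The double bond of the vinyl group is drawn unchanged in the product. Each product is a triazoline, a ring of five atoms running N3, N8, N7, C2, C9, with a double bond between N8 and N7; the methylsulfonyl group stays on C2, the methyl group on C9 and the changed group on N3.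

Electronic energy and the gas phase apply to every barrier here; each structure is the one optimised at B3LYP-D3(BJ)/def2-SVP, whatever the level of its energy; a gap is called only where it is larger than 1.0 kcal/mol; both members' barriers are counted from the separated molecules.

For the vinyl member the barrier at B3LYP-D3(BJ)/def2-SVP is 11.6 kcal/mol, for the methyl member it is 9.4 kcal/mol, a gap of 2.2 kcal/mol with the methyl member as the lower.

At B3LYP-D3(BJ)/def2-TZVP the barrier is 16.2 kcal/mol for the vinyl member and 14.7 kcal/mol for the methyl member; the methyl member's is the lower by 1.5 kcal/mol.

From B3LYP-D3(BJ)/def2-SVP to B3LYP-D3(BJ)/def2-TZVP the vinyl member's barrier moves by +4.6 kcal/mol and the methyl member's by +5.3 kcal/mol; with its sign, as the methyl member's barrier less the vinyl member's, the gap reads -2.2 kcal/mol and then -1.5 kcal/mol: a move of 0.7 kcal/mol.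

Over 837 counted pairs, made of 758 reactions of this class, 4.2 kcal/mol is the median size of a barrier's move and 0.5 kcal/mol that of a gap's; eight of ten gaps move by 1.0 kcal/mol or less; taken over the 487 pairs whose gap is called at B3LYP-D3(BJ)/def2-SVP: the same order at B3LYP-D3(BJ)/def2-TZVP in 395, the other order in none, too close to call in 92; this pair is one of those counted.

Should a further pair of this class come up, the gap at B3LYP-D3(BJ)/def2-SVP carries over to B3LYP-D3(BJ)/def2-TZVP as it is, within 1.0 kcal/mol in eight cases of ten; a single barrier is another matter: its median move, 4.2 kcal/mol, is at least twice the gap's, 0.5 kcal/mol; the 1.0 kcal/mol comes from the spread of the gaps' moves and says nothing of the error of either level.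

The gap of this pair moves by 0.7 kcal/mol, which lies within the 1.0 kcal/mol that covers eight cases of ten; the methyl member has the lower barrier at B3LYP-D3(BJ)/def2-SVP and at B3LYP-D3(BJ)/def2-TZVP alike: the order holds.

How often such an estimate holds was counted on some computed cases of the class; for further cases it may hold less often.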